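`O=[C:6]1[CH:2]=[C:1](C2CCCC2)[CH2:7]1`

Let us start with what stands on the board. A cyclopentyl group sits on C1, C1 is double-bonded to C2, and C2 carries one hydrogen. Next to C2 sits the carbonyl carbon C6, and next to C1 sits the methylene carbon C7. The whole is a four-membered ring. The step we are looking at is `O=[C:6]1[CH:2]=[C:1](C2CCCC2)[CH2:7]1>>O=[C:6]=[CH:2][C:1](C1CCCC1)=[CH2:7]`.

As drawn, from left to right, this step is an electrocyclic ring opening of a cyclobutenone to a vinylketene.

Reading the two sides, we see that C6-C7 breaks. C6-C2 rises to a double bond, C1-C7 rises to a double bond, and C2-C1 drops to a single bond.

So what do we mean when we speak of the barrier of this step? Which kind of energy do we quote, at which level, in which medium, and how many numbers does one saddle point carry?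

Let us fix our terms: the level is ωB97M-V/def2-TZVP//B3LYP-D3(BJ)/def2-SVP in the gas phase and the energies are given in electronic energy, unless something else is named; a barrier is counted from the reactant at its lowest located minimum. On those terms the calculation gives the saddle point a barrier of 28.5 kcal/mol in electronic energy above the reactant at its lowest located minimum at ωB97M-V/def2-TZVP//B3LYP-D3(BJ)/def2-SVP in the gas phase.

Now we walk through the kinds of energy, starting from that bare electronic value. With zero-point energy we reach a barrier of 26.9 kcal/mol in electronic energy with zero-point energy above the reactant at its lowest located minimum at ωB97M-V/def2-TZVP//B3LYP-D3(BJ)/def2-SVP in the gas phase. Enthalpy is the next rung, at a barrier of 26.9 kcal/mol in enthalpy above the reactant at its lowest located minimum at ωB97M-V/def2-TZVP//B3LYP-D3(BJ)/def2-SVP in the gas phase. The free energy of activation is the difference in free energy between the saddle point and the reactant, at a stated temperature and standard state. Here the saddle point stands at a barrier of 26.8 kcal/mol in free energy (harmonic, 1 atm) above the reactant at its lowest located minimum at ωB97M-V/def2-TZVP//B3LYP-D3(BJ)/def2-SVP in the gas phase. Grimme's treatment of the low modes gives a barrier of 26.9 kcal/mol in free energy (low modes after Grimme, 1 atm) above the reactant at its lowest located minimum at ωB97M-V/def2-TZVP//B3LYP-D3(BJ)/def2-SVP in the gas phase. In the other standard state, the harmonic treatment gives a barrier of 26.8 kcal/mol in free energy (harmonic, 1 M) above the reactant at its lowest located minimum at ωB97M-V/def2-TZVP//B3LYP-D3(BJ)/def2-SVP in the gas phase. Grimme's treatment in that standard state comes to a barrier of 26.9 kcal/mol in free energy (low modes after Grimme, 1 M) above the reactant at its lowest located minimum at ωB97M-V/def2-TZVP//B3LYP-D3(BJ)/def2-SVP in the gas phase.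

Now we keep the geometries and change the method. Side by side, the barrier in electronic energy above the reactant at its lowest located minimum in the gas phase, always with the saddle point and the minima on both sides as optimised at B3LYP-D3(BJ)/def2-SVP, comes to 25.8 kcal/mol at B3LYP-D3(BJ)/def2-SVP, 27.3 kcal/mol at B3LYP/6-31G(d), 24.5 kcal/mol at B3LYP-D3(BJ)/def2-TZVP, 28.0 kcal/mol at M06-2X/def2-TZVP and 28.5 kcal/mol at ωB97M-V/def2-TZVP. Each of these can be set against the level of the geometry itself, so let us go one by one. From B3LYP-D3(BJ)/def2-SVP to B3LYP/6-31G(d)//B3LYP-D3(BJ)/def2-SVP the barrier, counted from the reactant at its lowest located minimum, rises by 1.5 kcal/mol; both barriers are in electronic energy in the gas phase. From B3LYP-D3(BJ)/def2-SVP to B3LYP-D3(BJ)/def2-TZVP//B3LYP-D3(BJ)/def2-SVP the barrier, counted from the reactant at its lowest located minimum, falls by 1.3 kcal/mol; both barriers are in electronic energy in the gas phase. From B3LYP-D3(BJ)/def2-SVP to M06-2X/def2-TZVP//B3LYP-D3(BJ)/def2-SVP the barrier, counted from the reactant at its lowest located minimum, rises by 2.2 kcal/mol; both barriers are in electronic energy in the gas phase.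

Last comes the medium. Acetonitrile gets two continuum models. The barrier, counted from the reactant at its lowest located minimum, rises by 1.8 kcal/mol on the way from the gas phase into a conductor-like polarizable continuum model of acetonitrile, at B3LYP-D3(BJ)/def2-SVP, in electronic energy. The barrier, counted from the reactant at its lowest located minimum, rises by 2.5 kcal/mol on the way from the gas phase into the SMD (solvation model based on density) continuum model of acetonitrile, at B3LYP-D3(BJ)/def2-SVP, in electronic energy. Toluene gets the same two models. The barrier, counted from the reactant at its lowest located minimum, moves by 1.0 kcal/mol, which counts as about the same, on the way from the gas phase into a conductor-like polarizable continuum model of toluene, at B3LYP-D3(BJ)/def2-SVP, in electronic energy. The barrier, counted from the reactant at its lowest located minimum, rises by 1.9 kcal/mol on the way from the gas phase into the SMD (solvation model based on density) continuum model of toluene, at B3LYP-D3(BJ)/def2-SVP, in electronic energy.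

Where does the step lead? The step has a reaction energy of 1.3 kcal/mol in electronic energy between the minima at the two ends of the path at ωB97M-V/def2-TZVP//B3LYP-D3(BJ)/def2-SVP in the gas phase. The step shows a reaction energy of -0.4 kcal/mol in electronic energy between the minima at the two ends of the path at B3LYP-D3(BJ)/def2-SVP in the gas phase.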